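The bonds to make and break stand in `c1coc([C:4](c2ncco2)=[O+:6][O-:8])n1.[NH3:5]>>c1coc([C:4](c2ncco2)([O:6][OH:8])[NH2:5])n1`: C4-N5 forms, O8-H5 forms, and N5-H5 breaks. The step drawn here, read from left to right, is an addition of an N-H bond across a carbonyl oxide. Partner A is `[O-:8][O+:6]=[C:4](c1ncco1)c1ncco1`, which bears C4, O6 and O8, and partner B is `[NH3:5]`, which bears N5 and H5.

Let us look at the groups around the reacting atoms. C4 carries two identical five-membered rings, each joined through its ring carbon between the ring oxygen and the ring nitrogen. Both rings stand directly on the atom that the nitrogen has to reach, and they stay there in the product. C4 is double-bonded to O6, which has a formal positive charge, and O6 is joined to O8, which has a formal negative charge. On the product side, C4-O6 drops to a single bond, and we can trace a chain from C4 through O6 and O8 to H5. Two of the hydrogens of partner B stay on N5.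

Now the questions for the board. How long are the three bonds at the saddle point? Which of the two new bonds has come further? Which partner gives up electrons, and what does it cost to bend each partner into shape?

The optimised saddle point, with a single imaginary frequency of 116i cm-1, has 2.20 Å for C4-N5 and 2.10 Å for O8-H5 and 1.03 Å for N5-H5 at the transition state. Partner B starts with N5-H5 measuring 1.02 Å at the reactant end of the path.

To judge progress we need a scale. By bond order is meant the Wiberg bond order in the IAO basis, by charge the IAO charge, at B3LYP-D3(BJ)/def2-SVP. C4-N5 has covered 22% of the way to its product bond order at the transition state, and O8-H5 has covered 2% of the way to its product bond order. N5-H5 has covered 4% of the way to its product bond order. Comparing the two new bonds, at the transition state, O8-H5 is less advanced than C4-N5, because the bond order of C4-N5 at the transition state, 0.24, is larger than that of O8-H5, 0.05. Where between the two ends do we stand? On average the three forming and breaking bonds stand at 10% of their change in bond order at the transition state, and the transition state is early.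

Next we follow the electrons. Partner B has given up 0.20 e of charge at the transition state, and partner A has taken up 0.20 e of charge at the transition state. On the nitrogen itself we find N5 with a charge of -0.72 e at the reactant end of the path and N5 with a charge of -0.60 e at the transition state.

Now we turn to energies. The level is ωB97M-V/def2-TZVP//B3LYP-D3(BJ)/def2-SVP in the gas phase, the energies are given in electronic energy and a barrier is counted from the complex of the two partners, unless something else is named. What does the bending cost? The electronic distortion energy of partner B at B3LYP-D3(BJ)/def2-SVP in the gas phase, 1.7 kcal/mol, is smaller than that of partner A, 10.5 kcal/mol. Against that cost stands an electronic interaction energy of -19.1 kcal/mol between the two distorted partners at the transition state at B3LYP-D3(BJ)/def2-SVP in the gas phase.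

How high is the step? Our saddle point has a barrier that comes to 1.2 kcal/mol above the complex of the two partners, in electronic energy at ωB97M-V/def2-TZVP//B3LYP-D3(BJ)/def2-SVP in the gas phase.

And where does the step end? The path closes with a -48.3 kcal/mol reaction energy between the minima at the two ends of the path, in electronic energy at ωB97M-V/def2-TZVP//B3LYP-D3(BJ)/def2-SVP in the gas phase.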